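`C=[CH:1][CH:5](O)[CH2:4][OH:8]`

C5 carries a hydroxyl group and has two reacting neighbours: C1, the inner carbon of a terminal double bond, and C4, a methylene carbon that carries the hydroxyl oxygen O8. The reaction as drawn is `C=[CH:1][CH:5](O)[CH2:4][OH:8]>>O[CH:5]=[CH2:4].C=[CH:1][OH:8]`. Both fragments are drawn as the same molecule, a hydroxyl group on a carbon-carbon double bond. C1-O8 forms, C5-C1 and C4-O8 break, and C5-C4 rises to a double bond. The reacting atoms C1, C5, C4 and O8 make up a ring of four atoms at the transition state. Can an oxygen really pass from C4 to C1 across such a small ring?

The forecaster expected the barrier to find no relief in the substrate, since a ring of four atoms should be disfavoured and O8 should be a poor nucleophile toward C1. It reasoned that two enols as products should offer a weak pull. The forecaster thought a zwitterion or a pair of radicals too costly, and it expected a path in one stage. The forecaster reasoned that the hydroxyl group on C5 should weaken C5-C1, which should then change before C1-O8. It expected a late transition state, since the new bond should still be forming while both old bonds should be stretched.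

Now the calculation. Throughout, energies are given in electronic energy at B3LYP-D3(BJ)/def2-SVP in the gas phase, unless something else is named, and a barrier is counted from the minimum at the reactant end of the path. Likewise, bond orders are Wiberg bond orders in the IAO basis and charges are IAO charges.

Where does the transition state lie? The transition state comes at 50% of the stretch of the path in which the bonds change. How far has O8 travelled from C4 toward C1 at that point? 50% into the stretch of the path in which the bonds change, the electronic energy at B3LYP-D3(BJ)/def2-SVP in the gas phase stands at 79.5 kcal/mol above the minimum at the reactant end of the path; C1-O8 is 1.53 Å long (bond order 0.77), C5-C1 is 1.69 Å long (0.74), C4-O8 is 1.93 Å long (0.43). Which of the two old bonds has given more ground there? At the transition state, C4-O8 is further along than C5-C1. And the new bond against C5-C1? At the transition state, C5-C1 is less advanced than C1-O8. The blind forecast that the transition state would be late does not hold: the three forming and breaking bonds have made 51% of their change in bond order at the transition state, on average: by that measure (under 40% early, over 60% late) it is central; where it lies on the way, in per cent of the stretch, is another measure.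

Which of C1-O8 and C5-C1 moves sooner along the whole stretch? The blind forecast that C5-C1 would change before C1-O8 along the path does not hold: along the path C1-O8 changes before C5-C1. The two bonds can be timed: C1-O8 reaches half of its change at 35% of the stretch of the path in which the bonds change, while C5-C1 reaches half of its change at 67% of that stretch. And C4-O8 against C5-C1? Along the path C4-O8 changes before C5-C1.

How many stages does the path have? The blind forecast that the path would run in one stage holds: the path has a single stage.

How high is this climb? Computed, it comes out as an 84.8 kcal/mol barrier in electronic energy above the minimum at the reactant end of the path at ωB97M-V/def2-TZVP//B3LYP-D3(BJ)/def2-SVP in the gas phase, set beside a 79.5 kcal/mol barrier in electronic energy above the minimum at the reactant end of the path at B3LYP-D3(BJ)/def2-SVP in the gas phase. The blind forecast of 62.0 kcal/mol for the barrier in electronic energy above the minimum at the reactant end of the path at B3LYP-D3(BJ)/def2-SVP in the gas phase was 17.5 kcal/mol too low.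

On the far side of the saddle point, what is left of C5-C1 and C4-O8? 99% into the stretch of the path in which the bonds change, the electronic energy at B3LYP-D3(BJ)/def2-SVP in the gas phase stands at 42.6 kcal/mol above the minimum at the reactant end of the path; C1-O8 is 1.37 Å long (bond order 1.03), C5-C1 is 2.30 Å long (0.09), C4-O8 is 2.36 Å long (0.02). At 99% of that stretch the path is not yet at its end: the energy there lies 32.3 kcal/mol above the minimum at the product end of the path. The calculation gives a reaction energy of 10.3 kcal/mol in electronic energy between the minima at the two ends of the path at B3LYP-D3(BJ)/def2-SVP in the gas phase.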